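`CC(C)(C)O[CH2:3]/[CH:1]=[CH:6]\[CH:9]=[CH:10]/[CH:7]=[CH2:11]>>CC(C)(C)O/[CH:3]=[CH:1]/[CH:6]=[CH:9]\[CH:10]=[CH:7]/[CH3:11]`

`C1CC([CH2:3]/[CH:1]=[CH:6]\[CH:9]=[CH:10]/[CH:7]=[CH2:11])C1>>C1CC(/[CH:3]=[CH:1]/[CH:6]=[CH:9]\[CH:10]=[CH:7]/[CH3:11])C1`

The pair shown is made of two reactions of a single class: from left to right as drawn, a [1,7]-sigmatropic hydrogen shift each time.

Both reactions contain one open chain of seven carbons, in the order C3, C1, C6, C9, C10, C7, C11, and each side of each reaction carries three double bonds on that chain. On the left-hand side, C3 is a saturated carbon holding H3, and C11 is a methylene end. On the right-hand side, C3 is a double-bonded carbon, and C11 is a methyl end that holds the former H3. The drawn changes are the same for both members. The H3-C11 bond forms and the H3-C3 bond breaks. C3-C1, C6-C9 and C10-C7 each rise to a double bond, while C1-C6, C9-C10 and C7-C11 each drop to a single bond. The two members differ in one group, and it sits directly on C3, an atom whose bonds change. In the tert-butoxy member, that group is a tert-butoxy group, joined to C3 through its oxygen atom. In the cyclobutyl member, it is a four-membered carbon ring, joined to C3 through one of its ring carbons. On the left-hand side the group shares C3 with H3. On the right-hand side it stands on the double-bonded C3, at the other end of the chain from C11.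

Which member has the lower, that is the more negative, reaction energy is said only for differences above 1.0 kcal/mol; the four reaction energies are electronic energies, computed at B3LYP-D3(BJ)/def2-SVP; in the solvent model no structure is relaxed again: reactants and products stand as optimised in the gas phase; one definition serves both members: right-hand side less left-hand side, taken between the reactant and the product, each at its lowest located minimum.

In the gas phase, -9.4 kcal/mol is computed as the reaction energy of the tert-butoxy member, -3.4 kcal/mol as that of the cyclobutyl member: a difference of 6.0 kcal/mol, and the tert-butoxy member lies lower.

In a conductor-like polarizable continuum model of toluene the reaction energy of the tert-butoxy member is -9.8 kcal/mol and that of the cyclobutyl member -3.5 kcal/mol: a difference of 6.3 kcal/mol, and the tert-butoxy member lies lower.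

The cyclobutyl member's reaction energy less the tert-butoxy member's equals the energy of an exchange on paper, in which the cyclobutyl member's reaction runs forwards and the tert-butoxy member's backwards.

As the medium changes, the tert-butoxy member's reaction energy shifts by -0.4 kcal/mol, the cyclobutyl member's by -0.1 kcal/mol; that takes the difference from +6.0 kcal/mol to +6.3 kcal/mol: a change of 0.3 kcal/mol.

Within the class (140 counted pairs from 63 reactions), a reaction energy shifts by 0.1 kcal/mol in the median, a difference by 0.1 kcal/mol (sizes only); eight in ten differences change by 0.3 kcal/mol at most; for the 90 pairs that can be ranked in the gas phase, the ranking in the conductor-like model of toluene is the same in 88, reversed in none and too close to call in 2; that count includes this pair.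

In the case of one more pair from this class, the difference in the gas phase is kept as the estimate in the conductor-like model of toluene, with 0.3 kcal/mol either way covering eight cases out of ten; the lower member stays the lower in 88 of 90 pairs that can be ranked; here the difference is no steadier than a single reaction energy, whose median shift is 0.1 kcal/mol against 0.1 kcal/mol; the accuracy of the continuum model is not what these counts test.

The rule, applied to this pair, misses by 0.3 kcal/mol, within the 0.3 kcal/mol allowed; in the gas phase as in the conductor-like model of toluene, the lower reaction energy belongs to the tert-butoxy member.

How often such an estimate holds was counted on some computed cases of the class; for further cases it may hold less often.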